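The two partners carry the same side chain. In `COC[CH2:8][OH:5]`, C8 bears the hydroxyl oxygen O5 with its hydrogen H5, the hydrogen H8 and a methoxymethyl group; in `COC[C:4](C)=[O:1]`, C4 bears the carbonyl oxygen O1, a methyl group and a methoxymethyl group. The step as drawn is `COC[CH2:8][OH:5].COC[C:4](C)=[O:1]>>COC[CH:8]=[O:5].COC[C@@H:4](C)[OH:1]`. The bonds H8-C4 and H5-O1 form, while H8-C8 and O5-H5 break; C8-O5 rises to a double bond and C4-O1 drops to a single bond. 

As drawn, from left to right, this step is an uncatalysed transfer of two hydrogens from an alcohol to a carbonyl group.

From these structures the forecaster reasoned that the two hydrogens would move in one cyclic arrangement, with H8 going as a hydride and H5 as a proton. The forecaster expected the carbonyl group to be only partly activated by the incoming proton during the stretching of C8-H8, with no metal or acid to help. The forecaster reasoned that the methoxymethyl group on C8 should make the hydride less willing to leave. The same group on C4 should make the ketone carbon a little more electrophilic, and these two effects should roughly offset. The forecaster judged the barrier from these points. For the balance of the step, the forecaster reasoned that the two alkyl substituents of the ketone should stabilise its carbonyl group relative to that of the aldehyde. The secondary alcohol was thought to gain only a little over the primary alcohol from its extra branch. The forecaster concluded that moving the carbonyl group to the less substituted carbon should cost energy overall.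

Unless something else is named, an energy here is an electronic energy at ωB97M-V/def2-TZVP on geometries from B3LYP-D3(BJ)/def2-SVP in the gas phase and a barrier is counted from the separated molecules. For the saddle point of this transfer, the calculation gives a barrier of 31.7 kcal/mol above the separated molecules, in electronic energy at ωB97M-V/def2-TZVP//B3LYP-D3(BJ)/def2-SVP in the gas phase. The blind forecast of 42.0 kcal/mol for the barrier in electronic energy above the separated molecules at ωB97M-V/def2-TZVP//B3LYP-D3(BJ)/def2-SVP in the gas phase lies 10.3 kcal/mol over the calculated value.

Four further levels can stand beside that value. Keeping the structures of the saddle point and of the minima on both sides as B3LYP-D3(BJ)/def2-SVP gave them, the barrier in electronic energy above the separated molecules in the gas phase is 22.2 kcal/mol at B3LYP-D3(BJ)/def2-SVP, 31.1 kcal/mol at M06-2X/6-311+G(d,p), 20.5 kcal/mol at PBE0-D3(BJ)/def2-SVP, 30.9 kcal/mol at ωB97X-D/6-311+G(d,p) and 31.7 kcal/mol at ωB97M-V/def2-TZVP. Taking the geometry's own level as the reference, in electronic energy in the gas phase, the change from B3LYP-D3(BJ)/def2-SVP to M06-2X/6-311+G(d,p)//B3LYP-D3(BJ)/def2-SVP raises the barrier, counted from the separated molecules, by 8.9 kcal/mol. Likewise, in electronic energy in the gas phase, the change from B3LYP-D3(BJ)/def2-SVP to ωB97X-D/6-311+G(d,p)//B3LYP-D3(BJ)/def2-SVP raises the barrier, counted from the separated molecules, by 8.7 kcal/mol. In the other direction, in electronic energy in the gas phase, the change from B3LYP-D3(BJ)/def2-SVP to PBE0-D3(BJ)/def2-SVP//B3LYP-D3(BJ)/def2-SVP lowers the barrier, counted from the separated molecules, by 1.7 kcal/mol.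

The step ends with a reaction energy that comes to 6.7 kcal/mol between the minima at the two ends of the path, in electronic energy at ωB97M-V/def2-TZVP//B3LYP-D3(BJ)/def2-SVP in the gas phase. The geometry's own level gives a reaction energy that comes to 7.9 kcal/mol between the minima at the two ends of the path, in electronic energy at B3LYP-D3(BJ)/def2-SVP in the gas phase. The free molecules show a reaction energy that comes to 4.7 kcal/mol between the separate, relaxed molecules of the two sides, in electronic energy at ωB97M-V/def2-TZVP//B3LYP-D3(BJ)/def2-SVP in the gas phase. The blind forecast of 4.0 kcal/mol for the reaction energy in electronic energy between the separate, relaxed molecules of the two sides at ωB97M-V/def2-TZVP//B3LYP-D3(BJ)/def2-SVP in the gas phase lies 0.7 kcal/mol under the calculated value and counts as a hit.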